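What can be read off the drawing before any energy is asked for? The reactant `FC(F)(F)O[C:8]1=[CH:1][CH:3]=[CH:7]C[CH2:4]1` is a six-membered ring that carries a trifluoromethoxy group on C8. C8 has two ring neighbours: C1 on one side, C4 on the other. C4 is a saturated carbon and bears H4. C7 stands at the other end of the chain that runs from C8 through C1 and C3, and its other neighbour is an unlabelled methylene carbon that leads back to C4. In the product `FC(F)(F)O[C:8]1=[CH:4]C[CH2:7][CH:3]=[CH:1]1` the hydrogen sits on C7. So H4-C4 breaks and H4-C7 forms. C4-C8 rises to a double bond, and so does C1-C3. C8-C1 drops to a single bond, and so does C3-C7. The trifluoromethoxy group stays on C8 on both sides.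

How high would one put the climb from the drawing alone? The forecaster pictured the hydrogen bridging C4 and C7 while the double bonds migrate around the ring. It reasoned that the ring keeps these two carbons close, so that reaching the saddle point should ask for few further adjustments. The cost was expected to lie chiefly in a partly broken bond to hydrogen that the forming one repays only in part. The forecaster judged that the trifluoromethoxy group should change the barrier only weakly, since C8 would remain an alkene carbon throughout. For the reaction energy, the forecaster assumed that an oxygen substituent would sit slightly better on an internal carbon of the diene than on its end. The product was therefore expected to lie marginally below the reactant.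

A barrier means nothing until its convention is fixed: energies are given in electronic energy at ωB97M-V/def2-TZVP//B3LYP-D3(BJ)/def2-SVP in the gas phase, unless something else is named, and a barrier is counted from the reactant at its lowest located minimum. With that settled, the saddle point stands at a 46.1 kcal/mol barrier in electronic energy above the reactant at its lowest located minimum at ωB97M-V/def2-TZVP//B3LYP-D3(BJ)/def2-SVP in the gas phase. On the height of the climb, the blind forecast of 36.0 kcal/mol for the barrier in electronic energy above the reactant at its lowest located minimum at ωB97M-V/def2-TZVP//B3LYP-D3(BJ)/def2-SVP in the gas phase was 10.1 kcal/mol too low. The two sides are separated by a reaction energy of 1.2 kcal/mol in electronic energy between the separate, relaxed molecules of the two sides at ωB97M-V/def2-TZVP//B3LYP-D3(BJ)/def2-SVP in the gas phase. The blind forecast of -1.0 kcal/mol for the reaction energy in electronic energy between the separate, relaxed molecules of the two sides at ωB97M-V/def2-TZVP//B3LYP-D3(BJ)/def2-SVP in the gas phase was 2.2 kcal/mol too low.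

Which other numbers may be quoted for the same saddle point? Vibrations come next: going from electronic energy to electronic energy with zero-point energy at B3LYP-D3(BJ)/def2-SVP in the gas phase lowers the barrier, counted from the reactant at its lowest located minimum, by 3.4 kcal/mol. With thermal terms, going from electronic energy to enthalpy at B3LYP-D3(BJ)/def2-SVP in the gas phase lowers the barrier, counted from the reactant at its lowest located minimum, by 3.7 kcal/mol. The free energy of activation is the difference in free energy between the saddle point and the reactant, the quantity that enters a rate expression. For this ring the calculation finds a 43.1 kcal/mol barrier in free energy (harmonic, 1 atm) above the reactant at its lowest located minimum at ωB97M-V/def2-TZVP//B3LYP-D3(BJ)/def2-SVP in the gas phase. Does the handling of soft vibrations matter? The answer is a 43.1 kcal/mol barrier in free energy (low modes after Grimme, 1 atm) above the reactant at its lowest located minimum at ωB97M-V/def2-TZVP//B3LYP-D3(BJ)/def2-SVP in the gas phase. What of the standard state? Changing it leaves a 43.1 kcal/mol barrier in free energy (harmonic, 1 M) above the reactant at its lowest located minimum at ωB97M-V/def2-TZVP//B3LYP-D3(BJ)/def2-SVP in the gas phase.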